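`[CH:7]#[N+:4][O-:3].Cc1cccc(/[CH:2]=[N:8]/C)c1>>Cc1cccc([C@@H:2]2[O:3][N:4]=[CH:7][N:8]2C)c1`

`Br[C:7]#[N+:4][O-:3].Cc1cccc(/[CH:2]=[N:8]/C)c1>>Cc1cccc([C@@H:2]2[O:3][N:4]=[C:7](Br)[N:8]2C)c1`

The two reactions drawn here belong to one class: read from left to right, each is a 1,3-dipolar cycloaddition of a nitrile oxide to an imine.

One change separates the two structures: the hydrogen member has hydrogen on C7 of the nitrile oxide, and the bromo member has bromine there. The rest of both drawings is identical. The nitrile oxide is a three-atom chain, with C7 triple-bonded to N4 and N4 singly bonded to O3, a formal plus on N4 and a formal minus on O3. The partner in both members is one imine: C2 double-bonded to N8, a methyl group on N8, and on C2 a hydrogen and an aryl ring with a methyl group meta to C2. Two bonds form, C7-N8 and O3-C2, and no bond breaks as drawn. C7-N4 drops to a double bond, and N8-C2 drops to a single bond. Note to self: the varied group sits on a reacting atom, C7, one end of the new C7-N8 bond, and it stays on C7 in the product. Each product is a neutral five-membered ring, running C2, O3, N4, C7, N8 and back to C2; C2 now bears four different groups and is drawn as a stereocentre.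

A barrier means, for both members, the height above the separated molecules; two barriers that lie 1.0 kcal/mol or less apart count as too close to call; one set of geometries, from B3LYP-D3(BJ)/def2-SVP, serves both levels; electronic energy and the gas phase apply to every barrier here.

The hydrogen member comes to a barrier of 14.6 kcal/mol at M06-2X/def2-TZVP, the bromo member to one of 10.9 kcal/mol; between the two lies a gap of 3.7 kcal/mol, the bromo member being the lower.

At ωB97M-V/def2-TZVP, the hydrogen member has a barrier of 12.8 kcal/mol and the bromo member one of 8.2 kcal/mol; the gap is 4.6 kcal/mol, and the lower barrier is the bromo member's.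

Between M06-2X/def2-TZVP and ωB97M-V/def2-TZVP the two barriers move by -1.8 kcal/mol (the hydrogen member) and -2.7 kcal/mol (the bromo member); the bromo member's barrier less the hydrogen member's makes a gap of -3.7 kcal/mol before the change and of -4.6 kcal/mol after, a move of 0.9 kcal/mol.

With 79 pairs of 66 reactions of this class counted, a single barrier moves by a median of 2.6 kcal/mol, the gap of a pair by a median of 0.7 kcal/mol, signs left aside; eight of ten gaps stay within 1.0 kcal/mol; where the gap is called at M06-2X/def2-TZVP, in 63 pairs, the order holds at ωB97M-V/def2-TZVP in 55, turns in none and is too close to call in 8; this pair is one of those counted.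

As for a further pair of this class, the estimate of the gap at ωB97M-V/def2-TZVP is the gap at M06-2X/def2-TZVP, to within 1.0 kcal/mol in eight cases of ten; the barriers themselves move at least twice as far: 2.6 kcal/mol in the median against 0.7 kcal/mol; what is counted is what the change of level does to a pair's gap, not the error of either level.

This pair's own move of the gap, 0.9 kcal/mol, lies within the 1.0 kcal/mol that covers eight cases of ten; the order of the two holds, with the bromo member the lower at M06-2X/def2-TZVP as at ωB97M-V/def2-TZVP.

How often such an estimate holds was counted on some computed cases of the class; for further cases it may hold less often.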